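Let us begin with what the forecaster could see, and what it could not. It saw the drawn structures, the list of bonds that change, the method and the medium. It saw no number from any calculation. You are in the same position for the next few minutes, so look at the reactant `N/[CH:2]=[CH:5]/[C:4](=O)[C:9](=O)[NH2:3]` with me.

What must happen between reactant and products? The products are `O=[C:9]=[NH:3]` and `N[CH2:2][CH:5]=[C:4]=O`. H3 is bonded to N3 in the reactant and to C2 in the product. So N3-H3 breaks and C2-H3 forms. The bond between the two carbonyl carbons, C9-C4, breaks, and that gives two molecules. Count the reacting atoms: H3, N3, C9, C4, C5 and C2. They form a ring of six atoms at the transition state.

Now the reasoning from the structures alone. The forecaster reasoned that a bond between two neighbouring carbonyl carbons should be weak. It thought that the amino group on C2 would help that carbon to accept the hydrogen (a mistake, since that group makes C5, not C2, the more basic carbon of the double bond), and that the amide nitrogen would give it up easily. The forecaster argued that a hydrogen shift coupled to carbon-carbon cleavage and loss of conjugation would still demand much reorganisation, so it expected a barrier of the size it held typical for neutral fragmentations of this type. For the geometry, the forecaster pictured the hydrogen roughly equally shared between nitrogen and carbon, with C2-H3 expected to be still stretched. It expected C9-C4 to be clearly elongated. The forecaster judged bond making and bond breaking to be about equally advanced, so it guessed a central transition state.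

What does the saddle point look like? The calculation gives 1.36 Å for C2-H3 and 1.30 Å for N3-H3 and 2.17 Å for C9-C4 at the transition state. A word on definitions before we go on: bond orders are Wiberg bond orders in the IAO basis and charges are IAO charges, at B3LYP-D3(BJ)/def2-SVP on the data set's geometries. On how far each bond has come: C2-H3 has made 45% of its change in bond order at the transition state, and N3-H3 has made 51% of its change in bond order. For the carbon-carbon bond, C9-C4 has made 67% of its change in bond order. Over all three, on average the three forming and breaking bonds stand at 54% of their change in bond order. The hydrogen in the ring carries, by the calculation, a charge of 0.22 e on H3.

How high is the climb? For that you need a convention: what follows is electronic energy at B3LYP-D3/TZVP in the gas phase wherever nothing else is named, with each barrier counted from the reactant as the data set optimised it on its own. The energies are the RGD1 data set's own, at B3LYP-D3/TZVP; the set assigned the saddle point to this reaction with a trained classifier and reports no path followed from it at a DFT level; bond orders and charges are ours, at B3LYP-D3(BJ)/def2-SVP on the data set's geometries. The calculation gives a barrier of 85.7 kcal/mol in electronic energy at B3LYP-D3/TZVP in the gas phase (above the reactant as the data set optimised it on its own). Between the two sides it gives a reaction energy of 35.0 kcal/mol in electronic energy at B3LYP-D3/TZVP in the gas phase (between the molecules of the two sides, each as the data set optimised it on its own). For the way back it gives a reverse barrier of 50.7 kcal/mol in electronic energy at B3LYP-D3/TZVP in the gas phase (above the separate products, each as the data set optimised it on its own).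

Now take the guesses one by one. On the new bond to hydrogen: the blind forecast of 1.40 Å for C2-H3 at the transition state came out 0.04 Å too long, which counts as a hit. On the bond between the carbonyl carbons: the forecast of 2.05 Å for C9-C4 came out 0.12 Å too short, which counts as a hit. On the look of the saddle point: the blind forecast that the transition state would be central holds: the transition state is central. And on the height: the blind forecast of 41.0 kcal/mol for the barrier in electronic energy at B3LYP-D3/TZVP in the gas phase (above the reactant as the data set optimised it on its own) came out 44.7 kcal/mol too low.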